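`CCC/[CH:8]=[CH:7]/[CH2:3][SiH2:9]C>>CCC[C@@H:8]([CH:7]=[CH2:3])[SiH2:9]C`

`C[SiH2:9][CH2:3]/[CH:7]=[CH:8]/c1ccc(F)cc1>>C[SiH2:9][C@H:8](c1ccc(F)cc1)[CH:7]=[CH2:3]`

The pair shown is made of two reactions of a single class: from left to right as drawn, a 1,3-silyl shift of an allylsilane each time.

One group differs between the two reactions: a propyl group in the propyl member, a 4-fluorophenyl group in the 4-fluorophenyl member. On the left-hand side of each reaction stands an allylsilane, with the methyl-bearing silicon Si9 bonded to the methylene carbon C3, C3 bonded to C7, and a trans double bond between C7 and C8. On the right-hand side stands its isomer, in which Si9 is bonded to C8 and the double bond lies between C3 and C7, a terminal vinyl group attached to C8. C8 is a stereocentre on this side, carrying Si9, C7, one hydrogen and the varied group. In both members the Si9-C8 bond forms and the Si9-C3 bond breaks. C3-C7 rises to a double bond, and C7-C8 drops to a single bond. The varied group sits on C8 on both sides, directly on an atom whose bonds change. It is attached there through a methylene carbon in the propyl member and through a ring carbon in the 4-fluorophenyl member, whose fluorine stands para to that ring carbon.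

Reaction energies are ranked with their signs, the more negative being the lower, and not ranked at 1.0 kcal/mol or less apart; neither the level nor the medium changes: each number is a reaction energy at B3LYP-D3(BJ)/def2-SVP in the gas phase; for both members the reaction energy is taken between the reactant and the product, each at its lowest located minimum, right-hand side less left-hand side; the structures of reactants and products were optimised once, at B3LYP-D3(BJ)/def2-SVP, and their harmonic frequencies come from that level too; in the free energies the temperature is 298.15 K and each molecule is an ideal gas at 1 atm.

The reaction energies in electronic energy are 3.7 kcal/mol (the propyl member) and 6.2 kcal/mol (the 4-fluorophenyl member): a difference of 2.5 kcal/mol, and the propyl member lies lower.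

Taken in free energy, the reaction energy is 4.3 kcal/mol in the propyl member's case and 6.3 kcal/mol in the 4-fluorophenyl member's: the propyl member is lower in reaction energy by 2.0 kcal/mol.

On paper, the 4-fluorophenyl member's reaction forwards and the propyl member's backwards add up to an exchange, whose energy is the 4-fluorophenyl member's reaction energy less the propyl member's.

The shifts from electronic energy to free energy are +0.6 kcal/mol (the propyl member) and +0.1 kcal/mol (the 4-fluorophenyl member); with its sign, the difference is +2.5 kcal/mol before and +2.0 kcal/mol after the change, 0.5 kcal/mol apart.

From 183 reactions of this class 241 pairs were formed and counted: this change of the kind of energy shifts a reaction energy by 0.4 kcal/mol and the difference within a pair by 0.4 kcal/mol, median sizes; in eight pairs out of ten the difference changes by at most 0.9 kcal/mol; of 133 pairs with a lower member in electronic energy, that member is still the lower in free energy in 111, the other one in none, and the call is too close in 22; that count includes this pair.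

In the case of one more pair from this class, take the difference as it stands in electronic energy and use that value in free energy: eight pairs out of ten stay within 0.9 kcal/mol; the lower member stays the lower in 111 of 133 pairs that can be ranked; in this class one reaction energy alone shifts no more than a difference changes: 0.4 kcal/mol against 0.4 kcal/mol in the median; the accuracy of the harmonic treatment is not what these counts test.

The rule, applied to this pair, misses by 0.5 kcal/mol, within the 0.9 kcal/mol allowed; the propyl member stays the lower member, in electronic energy and in free energy.

How often such an estimate holds was counted on some computed cases of the class; for further cases it may hold less often.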